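`CC(C)(C)/[C:6](C)=[S+:7]/[O-:3].FC(F)(F)[C:1]#[CH:8]`

A tert-butyl group and a methyl group sit on C6 of the sulfine `CC(C)(C)/[C:6](C)=[S+:7]/[O-:3]`. C6 is double-bonded to S7, which bears a formal positive charge, and S7 is single-bonded to O3, which bears a formal negative charge. In the partner `FC(F)(F)[C:1]#[CH:8]`, a trifluoromethyl group sits on C1, while the other alkyne carbon, C8, bears a hydrogen atom; C1 and C8 are joined by a triple bond. The reaction as drawn is `CC(C)(C)/[C:6](C)=[S+:7]/[O-:3].FC(F)(F)[C:1]#[CH:8]>>CC(C)(C)[C@@:6]1(C)[S:7][O:3][CH:8]=[C:1]1C(F)(F)F`. The step drawn here, read from left to right, is a 1,3-dipolar cycloaddition of a sulfine (a thiocarbonyl oxide) to an alkyne.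

The labels on the two sides of the arrow give the connections. C6, S7 and O3 form a chain of three atoms in the sulfine, and its two ends, C6 and O3, each take up a new bond. C1 and C8 are the two atoms contributed by the alkyne. The C6-C1 bond forms between the carbon bearing the tert-butyl and methyl groups and the carbon bearing the trifluoromethyl group. The O3-C8 bond forms between the oxygen and the carbon bearing the hydrogen atom. Two bonds form in this step, and the drawn structures show none breaking. The C6-S7 bond drops to a single bond, and the link between C1 and C8 goes from triple to double. The formal charges on S7 and O3 are gone in the product `CC(C)(C)[C@@:6]1(C)[S:7][O:3][CH:8]=[C:1]1C(F)(F)F`, in which S7 has single bonds to C6 and O3.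

The product contains a ring of five atoms, running C6, S7, O3, C8, C1 and back to C6, with its one double bond between C8 and C1. In that ring, C6 carries four different neighbours: the tert-butyl group, the methyl group, S7 and C1. It is drawn as a stereocentre with one configuration. C1 keeps the trifluoromethyl group, and C8 keeps its hydrogen atom. At the saddle point, the reacting atoms form a ring of five atoms. The path from that saddle point runs to the complex of the two partners on one side and to the product on the other. How far along this path does the saddle point lie?

Energies are electronic, at B3LYP-D3(BJ)/def2-SVP in the gas phase, counted from the complex of the two partners; how far a bond has come means the share made of its change in Wiberg bond order between the path's two ends. 18.9 kcal/mol is the barrier, -56.8 kcal/mol the reaction energy. At the saddle point C6-C1 measures 2.55 Å (bond order 0.23) and O3-C8 measures 1.90 Å (bond order 0.42). 30%: so far, on the mean, the two forming bonds have come at the saddle point; over 405 steps of the class, computed alike, the median is 30%, and the middle eight tenths run from 28% to 31%: this step lies at that median. Cut in two at their median reaction energy, -57.5 kcal/mol, these steps stand so: the more downhill half has its saddle points at a median of 29%, the other half at 30%: within a point of each other: in this class the two halves do not part; this step is of the less downhill half. Its class beside two others computed alike, in the order of their median reaction energies; each gives that median and the median of how far the bonds have come at the saddle points: this step's class, 405 steps: -57.5 kcal/mol, 30%; a Wolff rearrangement, 90 steps: -23.2 kcal/mol, 40%; a loss of carbon dioxide from a 1,3,4-oxathiazol-2-one to a nitrile sulfide, 44 steps: +8.6 kcal/mol, 62%. On a next step of this step's class allow for 2 points to either side of the class's median: eight of ten or more of its steps lie within that. Oxidised sulfur needs a larger basis than def2-SVP. For steps of this kind the more reliable ωB97M-V/def2-TZVP puts the barrier about 7 kcal/mol higher than B3LYP-D3(BJ)/def2-SVP does, which would make it about 26 kcal/mol for this step. ωB97M-V/def2-TZVP also gives this step a reaction energy of -47.7 kcal/mol. At ωB97M-V/def2-TZVP the median reaction energy for this step's class would be about -50 kcal/mol in place of -57.5 kcal/mol. At ωB97M-V/def2-TZVP the median reaction energy for the Wolff rearrangement would be about -33 kcal/mol in place of -23.2 kcal/mol. At ωB97M-V/def2-TZVP the median reaction energy for the loss of carbon dioxide from a 1,3,4-oxathiazol-2-one to a nitrile sulfide would be about +18 kcal/mol in place of +8.6 kcal/mol.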